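The two carbons that react in `C[CH2:3]OC(N)[C:5](N)=[O:6]>>C[CH:3]1OC(N)[C:5]1(N)[OH:6]` belong to an ethoxy group and a primary amide group, and both groups sit on one carbon that also bears an amino group and a hydrogen. The bonds that change in this step: a carbon-carbon bond forms, a hydrogen-oxygen bond forms, a carbon-hydrogen bond breaks and a carbon-oxygen double bond becomes a single bond; the members of its class, steps that start from one molecule, drawn from two public data sets and recomputed here, share this pattern. Of a structure only the changing bonds, and which of them have an atom in common, decide on membership; 10 non-hydrogen atoms is the largest member's size. The reactant is one open-chain molecule. C3 is the methylene carbon of the ethoxy group: it bears the methyl group, the ether oxygen and two hydrogens, of which H3 is one. C5 is the carbonyl carbon of the amide group, with O6 as its oxygen and an amino group as its other substituent, and it is bonded to the carbon that bears the ether oxygen. H3 passes from C3 to O6: C3-H3 breaks and O6-H3 forms. C3-C5 forms, and C5-O6 drops to a single bond. At the saddle point C3, C5, O6 and H3 make up a ring of four atoms. New in the product `C[CH:3]1OC(N)[C:5]1(N)[OH:6]` is a four-membered ring of one oxygen and three carbons. In it C3 bears the methyl group and one hydrogen, and C5 bears the amino group and a hydroxyl group made of O6 and the former H3. One level throughout, B3LYP-D3(BJ)/def2-SVP, gas phase, geometries and harmonic frequencies included; in this class one molecule passes through the saddle point; each barrier is taken from the minimum at the reactant end of the path. A barrier with zero-point energy is the electronic barrier plus the change in the energy that vibrations retain at absolute zero. The electronic barrier of this step, 76.3 kcal/mol, becomes 73.4 kcal/mol with zero-point energy: the correction amounts to -2.9 kcal/mol. -3.5 kcal/mol is the median correction over 96 of the class's steps, and -4.5 kcal/mol to -2.6 kcal/mol holds four in five of them; the step told here lies inside that range. An estimate for a further step of the class: its electronic barrier with 3.5 kcal/mol taken off, give or take 1.0 kcal/mol; at least four counted steps in five bear that out. Checked on this step itself: 72.8 kcal/mol from the rule, 73.4 kcal/mol from the calculation, a distance of 0.6 kcal/mol, inside the margin.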